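`C[C@H:5](F)/[CH:4]=[CH:3]\[CH:6]=[CH2:8]`

A methyl group, a fluorine atom and the hydrogen H5 sit on C5, and the fourth bond of C5 goes to C4 of a diene chain. C8, at the other end of that chain, is a methylene end that carries two hydrogens and no other group. The step as drawn is `C[C@H:5](F)/[CH:4]=[CH:3]\[CH:6]=[CH2:8]>>C/[C:5](F)=[CH:4]\[CH:3]=[CH:6]/[CH3:8]`. The step drawn here, read from left to right, is a [1,5]-sigmatropic hydrogen shift.

What is the reactant? It is a fluorinated diene whose reacting chain has five carbons in the sequence C5, C4, C3, C6, C8. Double bonds join C4 to C3 and C6 to C8, and a single bond joins C3 to C6. C5 and C6 stand cis across the double bond between C4 and C3. C5 is a stereocentre and the one saturated carbon of the chain. C4, C3 and C6 each carry one hydrogen and no other group, in the reactant and in the product alike.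

Which bonds change? One bond to hydrogen breaks and one forms, both to H5: H5-C5 breaks and H5-C8 forms. Along the chain, C5-C4 rises to a double bond and C3-C6 rises to a double bond, while C4-C3 drops to a single bond and C6-C8 drops to a single bond. The methyl group and the fluorine stay on C5.

What is new in the product? C5 now bears the methyl group and the fluorine on a double bond to C4, so it is no longer a stereocentre. C8 is now a methyl group that holds the former H5, and it stands cis to C4 across the new double bond between C3 and C6.

On geometries from B3LYP-D3(BJ)/def2-SVP throughout: electronic energies in the gas phase, with barriers from the reactant at its lowest located minimum. From M06-2X/def2-TZVP to ωB97M-V/def2-TZVP this step's barrier goes from 37.1 kcal/mol to 37.1 kcal/mol: by 0.0 kcal/mol. Eight of ten of the 502 steps of its class computed alike show a move between -0.4 kcal/mol and +1.0 kcal/mol, with a median of +0.2 kcal/mol: this step lies inside that span. Between M06-2X/def2-TZVP and ωB97M-V/def2-TZVP the class's median move is small, +0.2 kcal/mol: on a next step of this class computed alike it is the allowance that counts: 0.8 kcal/mol around the barrier at M06-2X/def2-TZVP with the median added, as in eight of ten or more of these steps. For this step too the sum came within the allowance: 37.3 kcal/mol, 0.2 kcal/mol from its barrier at ωB97M-V/def2-TZVP.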